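At the reactant end of the path, each partner has the bonds of its own drawing, and the labelled reaction is `CC[N-:9]/[N+:1](C)=[N:6]/C.CO[C:3]#[CH:5]>>CC[N:9]1[N:1](C)[N:6](C)[C:3](OC)=[CH:5]1`. The step drawn here, read from left to right, is a 1,3-dipolar cycloaddition of an azimine to an alkyne.

In the azimine, three nitrogen atoms form a chain, with N1 in the middle and N9 and N6 at its two ends. N9 carries the ethyl group and the formal negative charge. N1 carries a methyl group and the formal positive charge, and it is joined to N9 by a single bond and to N6 by a double bond. N6 carries the other methyl group. The alkyne has a triple bond between C3 and C5: C3 carries the methoxy group, and C5 carries a hydrogen. The drawn product has a five-membered ring made of N9, N1, N6, C3 and C5, and none of its atoms bears a formal charge. Two bonds form to close this ring: N6-C3 joins one end of the nitrogen chain to the carbon with the methoxy group, and N9-C5 joins the other end to the carbon with the hydrogen. N6-N1 drops to a single bond. C3-C5 is drawn triple in the alkyne and double in the ring.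

Energies and bond orders now enter the account. Unless something else is named, an energy here is an electronic energy at B3LYP-D3(BJ)/def2-SVP in the gas phase, and a barrier is counted from the complex of the two partners. The bond orders are of Wiberg's kind, in the IAO basis. The atoms to look at are N6 and C3, along with N9 and C5. At 4% of the stretch of the path in which the bonds change the electronic energy at B3LYP-D3(BJ)/def2-SVP in the gas phase is 11.5 kcal/mol above the complex of the two partners, with N6-C3 at 2.56 Å (bond order 0.07), N9-C5 at 2.65 Å (0.06).

Where does the transition state lie? The transition state lies at 41% of the stretch of the path in which the bonds change. How high is the barrier at that point? The calculation finds a barrier in electronic energy above the complex of the two partners at B3LYP-D3(BJ)/def2-SVP in the gas phase that comes to 16.2 kcal/mol, and beside it a barrier in electronic energy above the complex of the two partners at ωB97M-V/def2-TZVP//B3LYP-D3(BJ)/def2-SVP in the gas phase that comes to 18.1 kcal/mol. How far have the bond changes come at the transition state? Judged by how far the bond changes have come at the transition state, 27% on average (under 40% early, over 60% late), the transition state is early; the per cent of the stretch says where it lies on the way, which is another measure. The path runs in one stage.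

The same two pairs of atoms, N6 with C3 and N9 with C5, come up once more near the close of the stretch. At 98% of the stretch of the path in which the bonds change the electronic energy at B3LYP-D3(BJ)/def2-SVP in the gas phase is 30.7 kcal/mol below the complex of the two partners, with N6-C3 at 1.45 Å (bond order 1.02), N9-C5 at 1.65 Å (0.92). The point at 98% of that stretch is not the path's end: its energy stands 20.4 kcal/mol above the minimum at the product end of the path. The calculation gives a reaction energy in electronic energy between the minima at the two ends of the path at B3LYP-D3(BJ)/def2-SVP in the gas phase that comes to -51.1 kcal/mol.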